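Start with what is on the page. The reactant of the fluoro member is `C/[N:5]=[C:7](\C)[O:9][c:3]1cccc(F)c1`. The ring carbon C3 carries O9, O9 is joined to C7, and C7 carries a methyl group and a double bond to N5, which has a methyl group of its own. The second member, `COC(=O)c1ccc[c:3]([O:9]/[C:7](C)=[N:5]/C)c1`, has the same chain on the same ring. The one change is the group on the ring: fluoro in one member, methoxycarbonyl in the other. That group stands on no reacting atom and next to none: it sits meta to C3, with one ring carbon between.

The drawing shows the job to be done: `C/[N:5]=[C:7](\C)[O:9][c:3]1cccc(F)c1>>C[N:5]([C:7](C)=[O:9])[c:3]1cccc(F)c1`. The ring moves from oxygen to nitrogen. C3-N5 forms and C3-O9 breaks, while O9-C7 rises to a double bond and C7-N5 drops to a single bond.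

From the structures one would expect the attack of nitrogen on C3 to push negative charge into the ring. A group that pulls electron density out of the ring should ease that step. The forecaster reasoned that neither meta group could reach that charge directly, so the comparison would come down to pull through the bond framework and to polarizability. The forecaster thought that fluorine would hand part of its pull back to the ring, while the ester group would keep its full pull and offer a polarizable carbonyl. It concluded that the methoxycarbonyl member would have the lower barrier, and it guessed a figure for the gap between the two.

Now the energies. What follows is electronic energy at ωB97M-V/def2-TZVP on geometries from B3LYP-D3(BJ)/def2-SVP in the gas phase wherever nothing else is named, with each barrier counted from the reactant at its lowest located minimum. The blind forecast that the methoxycarbonyl member would have the lower barrier does not hold: the barrier in electronic energy above the reactant at its lowest located minimum at ωB97M-V/def2-TZVP//B3LYP-D3(BJ)/def2-SVP in the gas phase for the methoxycarbonyl member, 40.4 kcal/mol, is higher than that for the fluoro member, 38.7 kcal/mol. As for the size of the gap, the blind forecast of 1.2 kcal/mol for the gap by which the methoxycarbonyl member would lie below the other, both barriers taken in electronic energy above the reactant at its lowest located minimum at ωB97M-V/def2-TZVP//B3LYP-D3(BJ)/def2-SVP in the gas phase, came out 2.9 kcal/mol too large. Side by side in the calculation, the barrier in electronic energy above the reactant at its lowest located minimum at ωB97M-V/def2-TZVP//B3LYP-D3(BJ)/def2-SVP in the gas phase of the fluoro member lies 1.7 kcal/mol below that of the methoxycarbonyl member.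

Next comes each member's transition state. C3 is the ring atom that changes partners. The bonds to ask about are C3-N5, the one being made, and then C3-O9, the one being given up. How long is each, and how far has each come in each member? Bond orders are Wiberg bond orders in the IAO basis, at B3LYP-D3(BJ)/def2-SVP. In the optimised structures, the two members are about the same in the C3-N5 distance, the C3-O9 distance, the share of its change in bond order that C3-N5 has made and the share of its change in bond order that C3-O9 has made, all at the transition state. As for the position along the path, the transition state is central in both members.

Where does the step end? Each member ends at the amide with its ring group still in place. The reaction energy in electronic energy between the separate, relaxed molecules of the two sides at ωB97M-V/def2-TZVP//B3LYP-D3(BJ)/def2-SVP in the gas phase for the methoxycarbonyl member, -19.3 kcal/mol, and that for the fluoro member, -20.3 kcal/mol, are about the same. As a last check on the barriers, the barrier in electronic energy above the reactant at its lowest located minimum at B3LYP-D3(BJ)/def2-SVP in the gas phase for the methoxycarbonyl member, 40.0 kcal/mol, and that for the fluoro member, 39.7 kcal/mol, are about the same.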